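At the reactant end of the path nothing has moved yet, and every bond stands where the drawing puts it: `CC(C)(C)O[C:8]1=[CH:4][C@H:2](C)[N:3]=[N:5][CH2:9]1>>CC(C)(C)O[C:8](/[CH:4]=[CH:2]/C)=[CH2:9].[N:5]#[N:3]`. The step drawn here, read from left to right, is a retro-Diels-Alder loss of dinitrogen from a 3,6-dihydropyridazine to a diene.

I read the starting material the way I read any substrate on the bench plan: walk round the ring and note what hangs on each atom. The reactant, `C[C@H:2]1[CH:4]=[C:8](OC(C)(C)C)[CH2:9][N:5]=[N:3]1`, is a six-membered ring of four carbons and two nitrogens. C8 carries a tert-butoxy group through its ether oxygen and is double-bonded to C4. C4 carries one hydrogen and is bonded to C2. C2 is the stereocentre of the ring: it carries a methyl group and one hydrogen, and it is bonded to N3. N3 is double-bonded to N5, and neither nitrogen carries anything else. N5 is bonded to C9, a methylene carbon with two hydrogens, and C9 is bonded to C8, which brings us back to the start. The two carbons that hold the nitrogens differ as drawn: C2 carries the methyl group, C9 carries nothing but hydrogens. The tert-butoxy group stands on C8, directly next to C9 and two bonds away from C2 by way of C4.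

Now the bookkeeping. C2-N3 breaks and C9-N5 breaks; these are the two bonds that hold the nitrogens in the ring. No new connection between atoms appears, and the remaining changes are changes of bond order between atoms that stay bonded. N5-N3 rises to a triple bond, and the two nitrogens leave as dinitrogen, `N#N`. On the carbon side, C4-C8 drops to a single bond, C2-C4 rises to a double bond, and C8-C9 rises to a double bond. A quick count of the drawings checks this: the reactant has one carbon-carbon double bond and one nitrogen-nitrogen double bond, the products have two carbon-carbon double bonds and one nitrogen-nitrogen triple bond.

What stays behind is an open chain running from C2 through C4 and C8 to C9. The product, `[CH2:9]=[C:8](/[CH:4]=[CH:2]/C)OC(C)(C)C`, is that diene. C9 is now a terminal methylene, C8 still holds the tert-butoxy group, and C4 and C2 each hold one hydrogen, with the methyl group still on C2. The double bond between C2 and C4 is drawn trans, and C2 is no longer a stereocentre.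

Energies are electronic, at B3LYP-D3(BJ)/def2-SVP in the gas phase, counted from the minimum at the reactant end of the path; how far a bond has come means the share made of its change in Wiberg bond order between the path's two ends. The barrier comes to 8.9 kcal/mol, the reaction energy to -32.8 kcal/mol. At the saddle point C2-N3 measures 1.84 Å (bond order 0.57) and C9-N5 measures 1.82 Å (bond order 0.61). On the mean the two breaking bonds have come 38% of their way at the saddle point; the 274 steps of its class computed alike show a median of 38%, eight of ten between 35% and 41%: this step lies inside that span. Cut in two at their median reaction energy, -31.5 kcal/mol, these steps part so: the more downhill half has its saddle points at a median of 38%, the other half at 39%: in this class the two halves do not part clearly; this step is of the more downhill half. Three classes computed alike, in the order of their median reaction energies, each with that median and with the median of how far the bonds have come at its saddle points: this step's class, 274 steps: -31.5 kcal/mol, 38%; a retro-Diels-Alder loss of an alkene from a bicyclooctadiene to an arene, 43 steps: -10.3 kcal/mol, 50%; a Diels-Alder reaction of an azine with an alkene, 210 steps: -7.0 kcal/mol, 42%. At the more reliable ωB97M-V/def2-TZVP the median reaction energy for the retro-Diels-Alder loss of an alkene from a bicyclooctadiene to an arene would be about -5 kcal/mol in place of -10.3 kcal/mol. At ωB97M-V/def2-TZVP the median reaction energy for the Diels-Alder reaction of an azine with an alkene would be about -13 kcal/mol in place of -7.0 kcal/mol.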